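`N#Cc1ccc([CH2:1][CH2:8][O:9][CH:2]=[O:4])cc1`

In this step the bonds change within a ring of six reacting atoms at the saddle point, H1, C1, C8, O9, C2 and O4, in the reaction `N#Cc1ccc([CH2:1][CH2:8][O:9][CH:2]=[O:4])cc1>>N#Cc1ccc([CH:1]=[CH2:8])cc1.[O:9]=[CH:2][OH:4]`. As drawn, from left to right, this step is an ester pyrolysis (syn elimination of an acid from a carboxylic or carbonic ester).

The reactant is a formate ester. Its benzene ring carries a cyano group and, para to it, a two-carbon chain. C1 is the chain carbon bonded to the benzene ring; it bears two hydrogens, and one of them is H1. C8, the other chain carbon, is a methylene group bonded to C1 and to the ester oxygen O9. O9 links C8 to C2. C2 is the formyl carbon: it bears one hydrogen of its own, a single bond to O9 and a double bond to the carbonyl oxygen O4. Along the drawn bonds, H1 and O4 are linked through C1, C8, O9 and C2. The cyano group and the benzene ring take part in none of the bond changes as drawn.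

Two bonds break, H1-C1 and C8-O9, and one bond forms, H1-O4. C1-C8 rises to a double bond, O9-C2 rises to a double bond, and C2-O4 drops to a single bond. One molecule thus gives two. The product `[CH2:8]=[CH:1]c1ccc(C#N)cc1` has a new vinyl group, in which C1 bears the benzene ring and one hydrogen and C8 bears two hydrogens. The product `[O:9]=[CH:2][OH:4]` is formic acid, in which O9 is now the carbonyl oxygen on C2 and O4 bears the former H1 as a hydroxyl group.

In this class one molecule passes through the saddle point; level, geometries and harmonic frequencies: B3LYP-D3(BJ)/def2-SVP, gas phase; both barriers count from the reactant at its lowest located minimum. Added here is the change in zero-point energy, the energy that a molecule's vibrations keep even at absolute zero. The barrier goes from 44.8 kcal/mol in electronic energy to 40.0 kcal/mol with zero-point energy: by -4.8 kcal/mol. 208 reactions counted for the class: a median correction of -4.7 kcal/mol, four in five between -5.1 kcal/mol and -4.2 kcal/mol. For a further reaction of the class: its electronic barrier less 4.7 kcal/mol, margin 0.5 kcal/mol: enough in at least four of five counted reactions. Here: 44.8 kcal/mol less 4.7 kcal/mol leaves 40.1 kcal/mol, against 40.0 kcal/mol computed: 0.1 kcal/mol apart, inside the margin.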